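`CCOC(=O)/[C:1]([CH:8]=[CH2:3])=[CH:7]/[CH:11]=[CH:2]\[CH3:4]>>CCOC(=O)[C:1](=[CH:8]/[CH3:3])/[CH:7]=[CH:11]\[CH:2]=[CH2:4]`

`CO/[C:1]([CH:8]=[CH2:3])=[CH:7]/[CH:11]=[CH:2]\[CH3:4]>>CO[C:1](=[CH:8]/[CH3:3])/[CH:7]=[CH:11]\[CH:2]=[CH2:4]`

Each of the two reactions drawn here, read from left to right, is a [1,7]-sigmatropic hydrogen shift.

Same in both: an open chain of seven carbons, running C3, C8, C1, C7, C11, C2, C4, with three conjugated double bonds drawn at C8-C3, C7-C1 and C2-C11. C3 is a methylene end of that triene, and C4 at the far end is a methyl group, one of whose hydrogens is H4. Both reactions take H4 from one end of the chain to the other: H4-C4 breaks and H4-C3 forms. Those are the only bonds to hydrogen that change. Along the chain, C8-C3, C7-C1 and C2-C11 each drop to a single bond, while C1-C8, C11-C7 and C4-C2 each rise to a double bond.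

The one group that changes sits on C1. The ethoxycarbonyl member has an ester group there, joined through its carbonyl carbon. The methoxy member has a methoxy group, joined through its oxygen. C1 is neither C3 nor C4, and it is next to neither of them: it lies two bonds from C3 and four from C4, on the carbon where C7-C1 and C1-C8 swap character. Each product is again an open triene, now with a methyl group at C3 on C8, a methylene end at C4, and the group still on C1.

Both kinds of energy rest on the geometries computed at B3LYP-D3(BJ)/def2-SVP, and the harmonic frequencies are computed there too; the two barriers have the same kind of zero: the reactant at its lowest located minimum; the level B3LYP-D3(BJ)/def2-SVP and the gas phase apply to every barrier here; at 1.0 kcal/mol or less a gap counts as too close to call; 298.15 K and 1 atm, ideal gas, are the conditions of the free energies.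

The ethoxycarbonyl member's barrier stands at 20.7 kcal/mol and the methoxy member's at 25.4 kcal/mol in electronic energy; the ethoxycarbonyl member's is the lower by 4.7 kcal/mol.

In free energy, the ethoxycarbonyl member has a barrier of 20.2 kcal/mol and the methoxy member one of 24.7 kcal/mol; between the two lies a gap of 4.5 kcal/mol, the ethoxycarbonyl member being the lower.

With the change of the kind of energy the ethoxycarbonyl member's barrier moves by -0.5 kcal/mol and the methoxy member's by -0.7 kcal/mol; with its sign, as the methoxy member's barrier less the ethoxycarbonyl member's, the gap reads +4.7 kcal/mol and then +4.5 kcal/mol: a move of 0.2 kcal/mol.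

Taking the counted pairs of the class together, 164 pairs of 66 reactions, a gap moves by 0.3 kcal/mol in the median where a barrier moves by 0.7 kcal/mol (sizes alone), and by 0.7 kcal/mol or less in eight pairs of ten; where the gap is called in electronic energy, in 102 pairs, the order holds in free energy in 79, turns in none and is too close to call in 23; this pair is among those counted.

As for a further pair of this class, the gap in electronic energy carries over to free energy as it is, within 0.7 kcal/mol in eight cases of ten; a barrier by itself moves by 0.7 kcal/mol in the median, at least twice as far as a gap (0.3 kcal/mol); what is counted is what the change of the kind of energy does to a pair's gap, not the error of the harmonic treatment.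

With 0.2 kcal/mol, the move of this pair's gap lies within the allowance of 0.7 kcal/mol; the ethoxycarbonyl member has the lower barrier in electronic energy and in free energy alike: the order holds.

How often such an estimate holds was counted on some computed cases of the class; for further cases it may hold less often.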